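Start with what sits on the reacting atoms. In `[H]/[O+:3]=[C-:9]\C/C(C)=N\N`, C9 carries a negative formal charge and is doubly bonded to O3, which carries a positive formal charge and one hydrogen. The only other group on C9 is a methylene. That methylene leads on to the carbon of a carbon-nitrogen double bond, a carbon that also bears a methyl group, and the far nitrogen bears an amino group. The partner is methane, `[CH4:6]`, with nothing on C6 but hydrogens, H6 among them.

Now look at the product, `C/C(C[CH:9]([CH3:6])[OH:3])=N/N`. There C9 has four single bonds: to the methylene, to O3, to the former H6 and to C6. So C9-H6 forms, C9-C6 forms, C6-H6 breaks and C9-O3 drops to a single bond. All four changes belong to the same step. At the saddle point, C9, H6 and C6 make a ring of three atoms, and C9-O3 lies outside it.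

That saddle point and the minima on both sides were optimised at B3LYP-D3(BJ)/def2-SVP, and each other level here is a single point on those structures. How high is the barrier, and how far does the number differ from level to level?

The level is B3LYP-D3(BJ)/def2-SVP in the gas phase and the energies are given in electronic energy, unless something else is named; a barrier is counted from the separated molecules. For this step, the calculation gives a barrier in electronic energy above the separated molecules at B3LYP-D3(BJ)/def2-SVP in the gas phase that comes to 23.5 kcal/mol.

The next level differs from that one by the dispersion term alone. The single point there yields a barrier in electronic energy above the separated molecules at B3LYP/def2-SVP//B3LYP-D3(BJ)/def2-SVP in the gas phase that comes to 26.5 kcal/mol. At B3LYP-D3(BJ)/def2-SVP, in electronic energy, the D3(BJ) dispersion term lowers the barrier, counted from the separated molecules, by 3.0 kcal/mol.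

Now comes another functional on another basis set. The single point there brings a barrier in electronic energy above the separated molecules at M06-2X/def2-TZVP//B3LYP-D3(BJ)/def2-SVP in the gas phase that comes to 29.0 kcal/mol. Going from B3LYP-D3(BJ)/def2-SVP to M06-2X/def2-TZVP//B3LYP-D3(BJ)/def2-SVP, in electronic energy in the gas phase, raises the barrier, counted from the separated molecules, by 5.6 kcal/mol.

One more functional remains, on that same basis set. This last single point returns a barrier in electronic energy above the separated molecules at ωB97M-V/def2-TZVP//B3LYP-D3(BJ)/def2-SVP in the gas phase that comes to 30.8 kcal/mol. Going from B3LYP-D3(BJ)/def2-SVP to ωB97M-V/def2-TZVP//B3LYP-D3(BJ)/def2-SVP, in electronic energy in the gas phase, raises the barrier, counted from the separated molecules, by 7.3 kcal/mol.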